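`Fc1cc(F)cc([C:1]([CH:7]=[C:8]=[O:2])=[O:3])c1.C[C:4]#[C:9]C`

The one change between the two reactions is the group on C1: a 3,5-difluorophenyl group in `O=C=CC(=O)c1cc(F)cc(F)c1`, a cyclopentyl group in `O=C=CC(=O)C1CCCC1`. Each of these partners meets the same alkyne, `CC#CC`. For the 3,5-difluorophenyl member the labelled reaction reads `Fc1cc(F)cc([C:1]([CH:7]=[C:8]=[O:2])=[O:3])c1.C[C:4]#[C:9]C>>C[c:4]1[o:3][c:1](-c2cc(F)cc(F)c2)[cH:7][c:8](=[O:2])[c:9]1C`, and the cyclopentyl member carries the same labels on its reacting atoms. Two bonds form in this step, O3-C4 and C8-C9. C1 belongs to neither of them, yet it is bonded to O3, one end of the new O3-C4. Its own bonds also change: O3-C1 drops to a single bond and C1-C7 gains double-bond character, while elsewhere C7-C8 drops to a single bond and C4-C9 from a triple to a double bond. The varied group therefore stands on an atom that gains no new neighbour, directly next to an atom that does. C8 lies two bonds from C1. What does the exchange of this group do to the barrier? What happens to O3-C4, close to the group, and to C8-C9, further off?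

What follows is electronic energy at ωB97M-V/def2-TZVP on geometries from B3LYP-D3(BJ)/def2-SVP in the gas phase wherever nothing else is named, with each barrier counted from the complex of the two partners. For the barrier, going from the 3,5-difluorophenyl member to the cyclopentyl member raises the barrier in electronic energy above the complex of the two partners at ωB97M-V/def2-TZVP//B3LYP-D3(BJ)/def2-SVP in the gas phase by 1.8 kcal/mol, from 25.4 kcal/mol to 27.2 kcal/mol.

Now the two transition states, bond by bond. The question goes to O3-C4, whose oxygen end is bonded to C1. In the optimised structures, O3-C4 at the transition state of the cyclopentyl member, 2.36 Å, is shorter than that bond at the transition state of the 3,5-difluorophenyl member, 2.40 Å. The other new bond joins C8 to C9, at the far end of the chain from C1. Along that bond, C8-C9 at the transition state of the 3,5-difluorophenyl member, 1.87 Å, is shorter than that bond at the transition state of the cyclopentyl member, 1.92 Å.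

Lengths leave open how much of each bond has actually formed. The bond orders are of Wiberg's kind, in the IAO basis, at B3LYP-D3(BJ)/def2-SVP. Which of the two forming bonds has come further in each member? At the transition state of the 3,5-difluorophenyl member, C8-C9 is further along than O3-C4. In the second structure the answer runs the same way: at the transition state of the cyclopentyl member, C8-C9 is further along than O3-C4. How far have the two come as a pair? The mean share of their change in bond order that the two forming bonds have made at the transition state of the 3,5-difluorophenyl member, 27%, and that at the transition state of the cyclopentyl member, 27%, are about the same. On the path as a whole, the transition state is early in both members. How evenly do the two bonds change? The calculation finds that the synchronicity at the transition state of the cyclopentyl member, 0.42, is larger than that at the transition state of the 3,5-difluorophenyl member, 0.35.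

Both paths end at a six-membered ring, `Cc1oc(-c2cc(F)cc(F)c2)cc(=O)c1C` and `Cc1oc(C2CCCC2)cc(=O)c1C`. For these two ends, the reaction energy in electronic energy between the minima at the two ends of the path at ωB97M-V/def2-TZVP//B3LYP-D3(BJ)/def2-SVP in the gas phase for the 3,5-difluorophenyl member, -50.3 kcal/mol, and that for the cyclopentyl member, -50.7 kcal/mol, are about the same.

The optimisation that supplied the structures carries energies of its own. There the calculation gives a barrier for the 3,5-difluorophenyl member of 19.6 kcal/mol in electronic energy above the complex of the two partners at B3LYP-D3(BJ)/def2-SVP in the gas phase. Beside it stands a barrier for the cyclopentyl member of 20.6 kcal/mol in electronic energy above the complex of the two partners at B3LYP-D3(BJ)/def2-SVP in the gas phase.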